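`C[C:5]1=[C:9](C)C[C:2](=O)[NH:1]1`

Four atoms, N1, C2, C9 and C5, make up the ring in which the bonds change at the saddle point of this rearrangement. The starting material `C[C:5]1=[C:9](C)C[C:2](=O)[NH:1]1` is a five-membered lactam: N1 carries a hydrogen and is joined both to the carbonyl carbon C2 and to the ring carbon C5, and C5 is double-bonded to C9. Each of these two alkene carbons bears a methyl group, and a methylene group links C9 back to C2. In the product `[H]/[N:1]=[C:5](\C)[C@@:9]1(C)C[C:2]1=O` the amide link is gone. N1-C2 breaks and C2-C9 forms, so the carbonyl carbon, the methylene carbon and C9 now close a three-membered ring. N1-C5 rises to a double bond, and C5-C9 drops to a single bond, which leaves an imine side chain on C9 of a cyclopropanone.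

The saddle point and the minima on either side of it were optimised at B3LYP-D3(BJ)/def2-SVP, and every other level discussed below enters as a single point on those geometries. Two questions are open for this case. How high is the barrier of the step? And by how much does that number move when the level is changed while the structures are kept?

A convention comes before any energy: barriers are counted from the minimum at the reactant end of the path; unless something else is named they are given in electronic energy, in the gas phase, at B3LYP-D3(BJ)/def2-SVP.

The shifts are taken up one level at a time, beginning with the level that keeps the basis set of the optimisation. Set against B3LYP-D3(BJ)/def2-SVP, B3LYP/def2-SVP//B3LYP-D3(BJ)/def2-SVP moves the barrier, counted from the minimum at the reactant end of the path, by 0.3 kcal/mol, which counts as about the same, both in electronic energy in the gas phase. The next level brings a change of basis set as well. Set against B3LYP-D3(BJ)/def2-SVP, M06-2X/def2-TZVP//B3LYP-D3(BJ)/def2-SVP moves the barrier, counted from the minimum at the reactant end of the path, by 0.4 kcal/mol, which counts as about the same, both in electronic energy in the gas phase. The third level is treated the same way. Set against B3LYP-D3(BJ)/def2-SVP, ωB97M-V/def2-TZVP//B3LYP-D3(BJ)/def2-SVP moves the barrier, counted from the minimum at the reactant end of the path, by 0.9 kcal/mol, which counts as about the same, both in electronic energy in the gas phase.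

With the shifts in hand, the barriers themselves can be set side by side in the same order. The calculation gives the following result: on the geometries optimised at B3LYP-D3(BJ)/def2-SVP, the saddle point's and those of the minima on both sides, the barrier in electronic energy above the minimum at the reactant end of the path in the gas phase comes to 72.8 kcal/mol at B3LYP-D3(BJ)/def2-SVP, 73.2 kcal/mol at B3LYP/def2-SVP, 72.4 kcal/mol at M06-2X/def2-TZVP and 72.0 kcal/mol at ωB97M-V/def2-TZVP.

The reaction energies were evaluated between the two end minima and are given separately. For the optimisation level the calculation gives a reaction energy of 52.1 kcal/mol in electronic energy between the minima at the two ends of the path at B3LYP-D3(BJ)/def2-SVP in the gas phase. The second level yields a reaction energy of 52.3 kcal/mol in electronic energy between the minima at the two ends of the path at B3LYP/def2-SVP//B3LYP-D3(BJ)/def2-SVP in the gas phase. The third yields a reaction energy of 48.9 kcal/mol in electronic energy between the minima at the two ends of the path at M06-2X/def2-TZVP//B3LYP-D3(BJ)/def2-SVP in the gas phase. The calculation at the remaining level gives a reaction energy of 49.7 kcal/mol in electronic energy between the minima at the two ends of the path at ωB97M-V/def2-TZVP//B3LYP-D3(BJ)/def2-SVP in the gas phase.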